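In `C[C:5]#[N+:3][CH-:10]/[CH:1]=[C:6](/c1ccc(Br)cc1)[CH3:2]>>C/[CH:5]=[N:3]/[CH:10]=[CH:1]\[C:6](c1ccc(Br)cc1)=[CH2:2]`, you need one bond made and one broken: H2-C5 forms and H2-C2 breaks. As drawn, from left to right, this step is a [1,6] shift of hydrogen from a methyl group, cis to the dipole on the far carbon of the vinyl group, to the nitrile carbon of a C-vinyl nitrile ylide, giving a 2-azatriene. Look at what surrounds the moving hydrogen. H2 starts on the methyl carbon C2, and C2 is bonded to C6, which also carries the bromophenyl ring. C6 is double-bonded to C1, C1 is joined to C10, and C10 to N3. N3 carries the formal plus charge and C10 the formal minus charge. N3 is triple-bonded to C5, and C5 bears the other methyl group. The drawing rearranges around the hydrogen's trip: C2-C6 rises to a double bond, C6-C1 drops to a single bond, C1-C10 rises to a double bond, and N3-C5 drops to a double bond.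

So what do you ask? Where does H2 sit at the saddle point, how far has each bond come, and how high is the climb? The two end points of the path carry an H2-C2 distance of 1.10 Å at the reactant end of the path and an H2-C5 distance of 1.11 Å at the product end of the path. Between them, the optimised structure has 1.44 Å for H2-C5 and 1.29 Å for H2-C2 at the transition state. By bond order is meant the Wiberg bond order in the IAO basis, by charge the IAO charge, at B3LYP-D3(BJ)/def2-SVP. Which of the two bonds has come further? H2-C5 has covered 41% of the way to its product bond order at the transition state, and H2-C2 has covered 43% of the way to its product bond order. At the transition state, H2-C2 and H2-C5 are about equally far along. Where on the path does that put you? The saddle point is central, and the path runs in one stage. Does H2 take up charge as it crosses? The calculation has H2 with a charge of 0.13 e at the reactant end of the path and H2 with a charge of 0.13 e at the transition state.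

How high is the climb, then? The setting, unless another is named: electronic energy, ωB97M-V/def2-TZVP//B3LYP-D3(BJ)/def2-SVP, the gas phase, with a barrier measured from the minimum at the reactant end of the path. The calculation gives an 11.8 kcal/mol barrier in electronic energy above the minimum at the reactant end of the path at ωB97M-V/def2-TZVP//B3LYP-D3(BJ)/def2-SVP in the gas phase. And where does the step end? The path closes with a reaction energy of -24.6 kcal/mol in electronic energy between the minima at the two ends of the path at ωB97M-V/def2-TZVP//B3LYP-D3(BJ)/def2-SVP in the gas phase.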